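How high is the barrier to turning the fluoropyridine ring about its bond to the central ring? The answer begins with the drawing: `CCn1n[c:4]2n(c1=O)n(Cc1ccc(C(F)(F)F)nc1C)[c:1](=[O:5])[c:6](-[c:7]1[cH:8]cnc[c:10]1[F:12])[c:2]2-[c:3]1ccc(Cl)c[cH:9]1`. The moving part is C6-C7, which joins C6 of the central ring to C7 of the fluoropyridine ring. Behind both geometries and energies stands a neural network potential, OrbMol v2. The central ring shares an edge with a fused ring holding an ethyl group, and a nitrogen beside C1 bears a methylene arm leading to a pyridine ring with methyl and trifluoromethyl groups. The step is a biaryl-type turn through the plane. Next to the axis, C10 bears a fluorine, C8 bears a hydrogen, C2 bears an aryl ring and C1 bears a carbonyl oxygen. That aryl ring is a chlorophenyl, with its chlorine opposite C3. In the flat form C2 lines up with C8, and C1 with C10. A second flat form, C2 beside C10, was left out.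

The forecaster, shown only the drawing and the motion, read the axis as a biaryl with hydrogen as the only light flanking group. At the start the forecaster pictured the pyridine standing well out of the central plane and the chlorophenyl strongly turned as well, the two rings lying loosely offset, face to face. Weak attraction between the electron-poor pyridine and the chlorophenyl, along with the wish to keep fluorine away from O5, seemed to hold the angle somewhat short of perpendicular. In the flat form the forecaster saw fluorine pressed against O5, two electron-rich atoms whose electrostatic repulsion added to the steric cost, while H8 drove into C3. The chlorophenyl ring could stay roughly upright, the forecaster reasoned, so H8 would meet only its ipso carbon and face rather than a full ortho group. Splayed bonds, a stretched C6-C7 and buckled rings promised to relieve part of the strain, and little conjugation stood to be gained. Both contacts were real, yet fluorine and hydrogen were small, and the forecaster settled on a moderate barrier.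

The calculation traced the turn from the start through the saddle point to the end. Values are gas-phase electronic energy, counted from the starting minimum. The opening question is answered by an 18.6 kcal/mol barrier. The path was followed from a single initial conformer. The end minus the start is 0.0 kcal/mol, too little to call one the lower. The potential aims to copy ωB97M-V with def2-TZVPD. At the transition state the twist about C6-C7 comes to 11°; it is about 65° at the start and about 60° at the end. The dihedral angle C2-C6-C7-C10 is -170° at the saddle point. Where C2 passes C8, the nearest approach is C3···H8 at 2.29 Å, and where C1 passes C10, O5···F12 closes to 2.46 Å at the transition state. At the transition state C6-C7 reads 1.49 Å; it is 1.48 Å at the start and 1.48 Å at the end. At the saddle point the angle C2-C6-C7 comes to 124°; it is 123° at the start and 123° at the end. The group joined through C2-C3 turns as well. Two verdicts remain. On the barrier the forecaster gave 15.0 kcal/mol, which is 3.6 kcal/mol too low. The guess of 70° for the twist at the start was about 5° too wide.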